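You have to make two bonds in `[N-:3]=[N+:2]=[O:8].CC(C)[C:4]#[C:9]C>>CC(C)[c:4]1[n:3][n:2][o:8][c:9]1C`: O8-C9 and N3-C4. The step drawn here, read from left to right, is a 1,3-dipolar cycloaddition of nitrous oxide to an alkyne. What are the molecules on the left? `[N-:3]=[N+:2]=[O:8]` is a chain of three atoms with O8 at one end and N3 at the other; as drawn, the central N2 carries a formal positive charge and N3 a formal negative charge. `C[C:9]#[C:4]C(C)C` is an alkyne with its triple bond between C4 and C9. What sits at the new bonds? The methyl group stands on C9, the carbon that takes O8, and the isopropyl group stands on C4, the carbon that takes N3. And on the right? `C[c:9]1[o:8][n:2][n:3][c:4]1C(C)C` is one molecule with no formal charges, built on a ring of five atoms: C4, N3, N2, O8 and C9. Does a bond have to break? None comes apart entirely, but O8-N2 drops to a single bond in the ring, and C9-C4, triple on the left, is drawn as a double bond on the right. In this class two molecules become one; geometries, harmonic frequencies and energies are all computed at B3LYP-D3(BJ)/def2-SVP in the gas phase; the two reaction energies told here are taken between the separate, relaxed molecules of the two sides, as the product side's energy less the reactant side's; 298.15 K, every species an ideal gas at 1 atm; the entropy term means minus the temperature times the entropy of the product side less that of the reactant side, so lost entropy shows as a plus. A correction of +15.4 kcal/mol leads from this step's reaction energy of -45.4 kcal/mol in electronic energy to -30.0 kcal/mol in free energy. By itself the entropy term is +13.5 kcal/mol: of two molecules' translation and rotation only one molecule's is left in the product; the remaining +1.9 kcal/mol of the correction comes from zero-point energy and thermal enthalpy. Over all 30,148 computed steps in which two molecules become one, whatever their class, none larger than 28 non-hydrogen atoms, the middle one of the corrections is +18.1 kcal/mol; four in five stay between +16.0 kcal/mol and +19.8 kcal/mol; without a class to go by, the rule by the count of molecules gives the estimate: the electronic reaction energy plus 18.1 kcal/mol, with a margin of 2.1 kcal/mol. The margin is too narrow for some kinds of joining, though, whose correction is only about 15 kcal/mol. In this class by itself 119 steps are counted: a median correction of +15.0 kcal/mol, with four in five from +14.5 kcal/mol to +16.3 kcal/mol; this step's own correction lies inside that range. The class's own rule puts the reaction energy in free energy of a further step of the class at its electronic reaction energy plus 15.0 kcal/mol, margin 1.3 kcal/mol, and at least four in five of the counted corrections lie that near the median; such a margin covers the correction alone and says nothing of how accurate either reaction energy is. Here the rule by the count of molecules yields -27.3 kcal/mol and the calculation -30.0 kcal/mol: a gap of 2.7 kcal/mol, outside that rule's margin of 2.1 kcal/mol. Worked with the class's median, -45.4 kcal/mol plus 15.0 kcal/mol comes to -30.4 kcal/mol, which lies 0.4 kcal/mol from the computed -30.0 kcal/mol, inside the class's margin of 1.3 kcal/mol; on this step the class's rule is the closer of the two.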